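One silicon group moves from carbon to oxygen, and the alkene can come out two ways: what tells the E-alkene transition state from the Z-alkene one?

Start with the ketone, `C[C:2](=[O:7])[C@H:4](c1cccnc1)[SiH:8](C)C`. It carries a methyl group on the carbonyl carbon C2, with O7 as the carbonyl oxygen. Next door, C4 holds one hydrogen, a pyridine ring and the dimethylsilyl group on Si8, and that silicon keeps its own hydrogen. Si8, C4, C2 and O7 make a chain of four atoms, and the shift has to bring silicon along it to the oxygen end. C4 is a stereocentre in the ketone as drawn, and it becomes an alkene carbon in the product.

Written with labels, the path to the Z-alkene is `C[C:2](=[O:7])[C@H:4](c1cccnc1)[SiH:8](C)C>>C/[C:2]([O:7][SiH:8](C)C)=[CH:4]/c1cccnc1`, and the path to the E-alkene is `C[C:2](=[O:7])[C@H:4](c1cccnc1)[SiH:8](C)C>>C/[C:2]([O:7][SiH:8](C)C)=[CH:4]\c1cccnc1`. On both paths Si8-O7 forms and Si8-C4 breaks, and C4-C2 rises to a double bond and C2-O7 drops to a single bond. Nothing else moves in the drawing: the methyl group on C2, the two methyl groups on silicon and the pyridine ring all stay attached where they are. The fork lies in the name of the product alkene. In the Z-alkene, `C/[C:2](=[CH:4]/c1cccnc1)[O:7][SiH:8](C)C`, the pyridine ring and O7 stand on one side of the double bond; in the E-alkene, `C/C(=C\c1cccnc1)O[SiH](C)C`, they stand on opposite sides.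

A chemist planning with this silyl enol ether wants to know three things. How long are the two silicon bonds at each transition state? How high is each barrier? And which measure at the transition state goes with the barrier?

Take the transition states in turn, with one yardstick settled: bond orders are Wiberg bond orders in the IAO basis, at B3LYP-D3(BJ)/def2-SVP. On the Z-alkene path, the optimised structure has 2.01 Å for Si8-O7 and 2.35 Å for Si8-C4 at the Z-alkene transition state, along with a synchronicity of 0.92 at the Z-alkene transition state. The E-alkene path brings 1.99 Å for Si8-O7 and 2.26 Å for Si8-C4 at the E-alkene transition state, along with a synchronicity of 0.99 at the E-alkene transition state.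

Now the heights of the two passes. For those, what follows is electronic energy at ωB97M-V/def2-TZVP on geometries from B3LYP-D3(BJ)/def2-SVP in the gas phase wherever nothing else is named, with each barrier counted from the reactant at its lowest located minimum. In the calculation, going from the E-alkene path to the Z-alkene path raises the barrier in electronic energy above the reactant at its lowest located minimum at ωB97M-V/def2-TZVP//B3LYP-D3(BJ)/def2-SVP in the gas phase by 5.3 kcal/mol, from 27.0 kcal/mol to 32.3 kcal/mol. The E-alkene path is favoured over the Z-alkene path, of the paths computed.

With that settled, the next questions are about the transition states themselves. Where does each stand along its path? The transition state is central in both paths. How do the silicon-oxygen contact and the overall progress compare? The two paths are about the same in the Si8-O7 distance and the mean share of their change in bond order that the two forming and breaking bonds have made, all at the transition state. How do the synchronicity values stand side by side? The synchronicity at the E-alkene transition state, 0.99, is larger than that at the Z-alkene transition state, 0.92.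

Turning from transition states to products, how do the two alkenes compare? The reaction energy in electronic energy between the separate, relaxed molecules of the two sides at ωB97M-V/def2-TZVP//B3LYP-D3(BJ)/def2-SVP in the gas phase on the Z-alkene path, -11.5 kcal/mol, is lower than that on the E-alkene path, -8.9 kcal/mol. As a second reading of the two barriers, the barrier in electronic energy above the reactant at its lowest located minimum at B3LYP-D3(BJ)/def2-SVP in the gas phase on the Z-alkene path, 35.0 kcal/mol, is higher than that on the E-alkene path, 29.7 kcal/mol.

Back at the transition states, the one bond left to compare is the one that silicon is leaving. Si8-C4 at the Z-alkene transition state, 2.35 Å, is longer than that bond at the E-alkene transition state, 2.26 Å. Does the Si8-C4 distance at the transition state go along with the barrier?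

In this pair the lower barrier in electronic energy above the reactant at its lowest located minimum at ωB97M-V/def2-TZVP//B3LYP-D3(BJ)/def2-SVP in the gas phase goes with the shorter Si8-C4 distance at the transition state.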